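The forecaster could see the structures, the bonds that change, the level and the medium. No energy, no distance and no orbital of the calculation reached it. The drawing in front of it was `C1[CH:1]=[CH:6][CH:2]=[CH:7]1.CCC(=O)[C:3]#[C:5]CC>>CCC(=O)[C:3]1=[C:5](CC)[C@H:1]2C[C@@H:7]1[CH:2]=[CH:6]2`. The step drawn here, read from left to right, is a Diels-Alder reaction with an alkyne as the dienophile. Turning an acyl group about its bond to the alkyne carbon can give more than one saddle point, and only one of them is given here, so its barrier is not shown to be the lowest; in a check of twelve reactions of ester and ketone alkynes (b3lyp-d3bj with def2-svp, three starts each, one group turned) two or three were found, the next about as high as the lowest on ten. Of the two molecules, partner A is `[CH:6]1=[CH:1]C[CH:7]=[CH:2]1`, which bears C1, C2, C6 and C7, and partner B is `CC[C:5]#[C:3]C(=O)CC`, which bears C3 and C5.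

What can be read off this drawing? In partner A, C1 and C7 are the ends of the diene, and C6 and C2 are its inner carbons. In partner B, a ketone group sits on C3 and an ethyl group on C5. Two bonds form, C1-C5 and C7-C3. C6-C2 rises to a double bond, while C1-C6 and C2-C7 drop to single bonds. The triple bond C5-C3 drops to a double bond. The drawing stops there. Three things still have to be known: how high the barrier stands, how long the two forming bonds are at the top of the path, and where on the path that top lies.

From the structures the forecaster reasoned that the ketone on C3 would make the alkyne take up electrons from the diene. It expected the empty orbital of the alkyne to be polarized toward C5, the carbon remote from the carbonyl. It concluded that C1-C5 should be the shorter of the two forming bonds, with C7-C3 the longer. On the barrier, the forecaster reasoned that a diene locked by its ring should be ready to react. It expected an alkyne to be somewhat less reactive than an alkene, and it expected the ethyl group and the acyl chain to add some cost. The forecaster expected a strongly exothermic step, since two new sigma bonds would form. It concluded that the transition state should be early.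

What does the path look like once it is computed? In the calculation, along the path the bonds change in one stage. That leaves the distances to be checked, one bond at a time. A yardstick for the bond to C5 comes from the end of the path, with a C1-C5 distance of 1.55 Å at the product end of the path. The optimised structure has a C1-C5 distance of 2.04 Å at the transition state. The forecast of 2.15 Å for C1-C5 came out 0.11 Å too long, which counts as a hit.

The same two questions go to the other new bond. Its yardstick is a C7-C3 distance of 1.56 Å at the product end of the path. The optimised structure has a C7-C3 distance of 2.45 Å at the transition state. The forecast of 2.40 Å for C7-C3 came out 0.05 Å too short, which counts as a hit.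

A distance alone leaves open how much bonding is present, so a second measure is needed. By bond order is meant the Wiberg bond order in the IAO basis, by charge the IAO charge, at B3LYP-D3(BJ)/def2-SVP. The new bonds show a bond order of 0.42 for C1-C5 at the transition state and a bond order of 0.22 for C7-C3. Within the ring of partner A stand a bond order of 1.38 for C6-C2, a bond order of 1.40 for C1-C6 and a bond order of 1.52 for C2-C7. The alkyne bond of partner B stands at a bond order of 2.32 for C5-C3.

How far have the two new bonds come, measured against their whole change? C1-C5 has made 43% of its change in bond order, and C7-C3 has made 23% of its change in bond order. The pair comes with a synchronicity of 0.70 at the transition state. On average the two forming bonds stand at 33% of their change in bond order at the transition state. The blind forecast that the transition state would be early holds: this is an early transition state.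

Has charge moved between the partners by this point? Partner A has given up 0.15 e of charge at the transition state, and partner B has taken up 0.15 e of charge at the transition state.

What does reaching this geometry cost? The setting, unless another is named: electronic energy, ωB97M-V/def2-TZVP//B3LYP-D3(BJ)/def2-SVP, the gas phase, with a barrier measured from the separated molecules. Partner A pays an electronic distortion energy of partner A of 15.5 kcal/mol at B3LYP-D3(BJ)/def2-SVP in the gas phase. Partner B pays an electronic distortion energy of partner B of 13.7 kcal/mol at B3LYP-D3(BJ)/def2-SVP in the gas phase. What holds the two to each other at that point? The calculation arrives at an electronic interaction energy of -17.0 kcal/mol between the two distorted partners at the transition state at B3LYP-D3(BJ)/def2-SVP in the gas phase.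

The orbitals of the separate partners can be checked as well. Between them, the gap from the HOMO of partner A to the LUMO of partner B at B3LYP-D3(BJ)/def2-SVP, 4.6 eV, is smaller than the gap from the HOMO of partner B to the LUMO of partner A at B3LYP-D3(BJ)/def2-SVP, 6.4 eV.

Two energies remain, and the one for the whole step comes in ahead of the barrier. Between the two ends stands a -37.6 kcal/mol reaction energy at ωB97M-V/def2-TZVP//B3LYP-D3(BJ)/def2-SVP in the gas phase, in electronic energy, between the separate, relaxed molecules of the two sides. How high, then, is the climb? The method used for the geometries yields a barrier of 12.3 kcal/mol at B3LYP-D3(BJ)/def2-SVP in the gas phase, in electronic energy, above the separated molecules. The figure that counts here is a barrier of 17.5 kcal/mol at ωB97M-V/def2-TZVP//B3LYP-D3(BJ)/def2-SVP in the gas phase, in electronic energy, above the separated molecules. The blind forecast of 17.0 kcal/mol for the barrier in electronic energy above the separated molecules at ωB97M-V/def2-TZVP//B3LYP-D3(BJ)/def2-SVP in the gas phase came out 0.5 kcal/mol too low, which counts as a hit.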